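A: Start with what the forecaster could see. It had the two drawn structures, `[CH2:7]=[CH:6][C@H:8]([O:1][C:3]#[N:2])c1ccccc1` and `O=C=NC/C=C/c1ccccc1`, the list of bonds that change, and the level and medium. It saw no energy, no length and no bond order.

B: And what do the drawings alone say?

A: O1 sits on C8, which also carries the phenyl ring and the vinyl group. O1-C8 breaks and N2-C7 forms. The reacting atoms O1, C3, N2, C7, C6 and C8 close a ring of six at the transition state.

B: How did the forecaster get from there to a barrier?

A: The forecaster reasoned that the cyanate arrangement lies high against the isocyanate, so that the step should be pulled strongly toward the product. It thought that partial cleavage at a carbon both benzylic and allylic would be stabilised by the phenyl ring and the developing double bond. It assumed that the nitrogen end would bond to the vinyl terminus without much cost. The barrier was therefore expected to lie below that of an all-carbon shift of the same kind.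

B: And the geometry?

A: The forecaster pictured both reacting distances in the range it thought typical of six-membered pericyclic arrays. It expected the breaking bond to be stretched somewhat further than the forming bond is made. The forecaster judged that both bonds would be roughly midway all the same, so it guessed a central transition state.

B: Then the optimised saddle point. Is it a proper one?

A: It has a single imaginary frequency of 198i cm-1, and the path has a single stage.

B: Where does the oxygen stand?

A: The bond starts with O1-C8 measuring 1.48 Å at the reactant end of the path, and the saddle point has O1-C8 measuring 2.00 Å at the transition state. For this distance, the forecast of 2.15 Å for O1-C8 came out 0.15 Å too long, which counts as a hit.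

B: And the nitrogen end?

A: The optimised structure shows N2-C7 measuring 2.68 Å, against N2-C7 measuring 1.44 Å at the product end of the path. The blind forecast of 2.10 Å for N2-C7 at the transition state came out 0.58 Å too short.

B: Lengths are one scale. What do the bond orders say about how far each bond has come?

A: A word on definitions: charges are IAO charges and bond orders are Wiberg bond orders in the IAO basis, at B3LYP-D3(BJ)/def2-SVP. On that scale the saddle point carries an O1-C8 bond order of 0.36 at the transition state and an N2-C7 bond order of 0.10. As progress, O1-C8 has covered 57% of the way to its product bond order, while N2-C7 has covered 10% of the way to its product bond order.

B: The bonds that only change order?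

A: The cyanate part has a C3-O1 bond order of 1.46 and an N2-C3 bond order of 2.46. The allyl part has a C8-C6 bond order of 1.25 and a C6-C7 bond order of 1.71.

B: Do the charges move?

A: On the oxygen the calculation finds -0.30 e on O1 at the reactant end of the path and -0.40 e on O1 at the transition state. The nitrogen goes from -0.32 e on N2 at the reactant end of the path to -0.40 e on N2 at the transition state.

B: And the two bonds averaged?

A: In the calculation the two forming and breaking bonds have made 34% of their change in bond order on average, with a synchronicity of 0.31 at the transition state. Concerning the place of the saddle point on the path, the blind forecast that the transition state would be central does not hold: this is an early transition state.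

B: Now the energies. On what footing?

A: The convention: unless something else is named, an energy here is an electronic energy at ωB97M-V/def2-TZVP on geometries from B3LYP-D3(BJ)/def2-SVP in the gas phase, and a barrier is counted from the reactant at its lowest located minimum. The step ends with a reaction energy of -28.4 kcal/mol in electronic energy between the separate, relaxed molecules of the two sides at ωB97M-V/def2-TZVP//B3LYP-D3(BJ)/def2-SVP in the gas phase.

B: Does a continuum of solvent touch the barrier?

A: In the model, going from the gas phase to the SMD (solvation model based on density) continuum model of toluene at B3LYP-D3(BJ)/def2-SVP, in electronic energy, lowers the barrier, counted from the reactant at its lowest located minimum, by 2.2 kcal/mol. Likewise, going from the gas phase to the SMD (solvation model based on density) continuum model of acetonitrile at B3LYP-D3(BJ)/def2-SVP, in electronic energy, lowers the barrier, counted from the reactant at its lowest located minimum, by 4.0 kcal/mol.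

B: How high is the barrier across the functionals?

A: On the same geometries, the barrier in electronic energy above the reactant at its lowest located minimum in the gas phase, always with the saddle point and the minima on both sides as optimised at B3LYP-D3(BJ)/def2-SVP, comes to 9.2 kcal/mol at B3LYP-D3(BJ)/def2-SVP, 17.9 kcal/mol at M06-2X/6-31G(d), 16.4 kcal/mol at M06-2X/def2-TZVP, 13.5 kcal/mol at ωB97X-D/6-311+G(d,p) and 14.7 kcal/mol at ωB97M-V/def2-TZVP.

B: And set against that last value?

A: The blind forecast of 20.0 kcal/mol for the barrier in electronic energy above the reactant at its lowest located minimum at ωB97M-V/def2-TZVP//B3LYP-D3(BJ)/def2-SVP in the gas phase came out 5.3 kcal/mol too high.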